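Across `CC(=O)OC[C:7](=[CH2:8])[CH-:9][N+:3]#[C:5]C>>CC(=O)OC[C:7]1=[CH:9][N:3]=[C:5](C)[CH2:8]1`, the one bond that has to be made is C5-C8, and no bond has to be broken outright; every other change is a change of bond order between atoms that stay joined. As drawn, from left to right, this step is a 1,5-electrocyclisation of a C-vinyl nitrile ylide. The reactant `[CH2:8]=[C:7]([CH-:9][N+:3]#[C:5]C)COC(C)=O` holds the five atoms concerned in an open chain, running C8, C7, C9, N3, C5. The terminal methylene carbon C8 bears two hydrogens and is joined by a double bond to C7. The third neighbour of C7 is a methylene group that links it through oxygen to an acetate ester, and this ester group stands outside the set of atoms whose bonds change. C9 bears one hydrogen and the formal negative charge, and it is bonded to N3, which holds the formal positive charge. N3 is joined by a triple bond to C5, and C5 closes the chain with a methyl group. The two ends of the chain, C8 and C5, are the atoms that have to meet. C5-C8 forms between them. C7-C8 drops to a single bond, and C9-C7 rises to a double bond. C5-N3, a triple bond in the drawn reactant, is a double bond in the drawn product. C9-N3 is drawn as a single bond on both sides of the arrow. What is new in `CC(=O)OC[C:7]1=[CH:9][N:3]=[C:5](C)[CH2:8]1` is a five-membered ring of N3, C5, C8, C7 and C9, with C8 as a ring methylene between C5 and C7, and a drawn structure that carries no formal charges. C5 still bears its methyl group and C7 its ester side chain. Both barriers are electronic energies in the gas phase, counted from the reactant at its lowest located minimum, on geometries from B3LYP-D3(BJ)/def2-SVP. Between B3LYP-D3(BJ)/def2-SVP and ωB97M-V/def2-TZVP this step's barrier moves by -3.6 kcal/mol: from 16.1 kcal/mol to 12.5 kcal/mol. Over 65 steps of the class, computed alike, that change has a median of -2.7 kcal/mol; its middle eight tenths run from -3.4 kcal/mol to -2.3 kcal/mol: this step lies under the lower end of that span. Add the class's median to a barrier at B3LYP-D3(BJ)/def2-SVP: in eight of ten or more of these steps the sum lay within 0.7 kcal/mol of the barrier at ωB97M-V/def2-TZVP; on a next step of the class allow for as much. This step's own sum, 13.4 kcal/mol, misses its barrier at ωB97M-V/def2-TZVP by 0.9 kcal/mol: more than the allowance; with nothing added the two barriers lie 3.6 kcal/mol apart; this step is itself among the 65 steps counted.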